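Question: what does the step `C[CH2:3][C@H:9](C)[C@@:2](C)(O)[O:5]O>>C[CH2:3][C@@:2](C)(O)[C@H:9](C)[O:5]O` do at its reacting atoms, and how high is its barrier?

As drawn, C2 carries a methyl group, a hydroxyl group and a hydroperoxy group bound through O5, and it has no hydrogen; its neighbour C9 carries a hydrogen, a methyl group and an ethyl group bound through the methylene carbon C3. This step is classed by the bonds that change in it: a carbon-carbon bond forms, a carbon-oxygen bond forms, a carbon-carbon bond breaks and a carbon-oxygen bond breaks; the other members are steps that start from one molecule, taken from two public data sets and computed anew, that share this pattern. Membership goes by the changing bonds and by which of them share an atom, not by what else the molecule bears; the largest member has 10 non-hydrogen atoms.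

The reactant is an open-chain, neutral molecule of six carbons and three oxygens, with no ring and no multiple bond. C2 and C9 are bonded to each other, and both are drawn as defined stereocentres. The second oxygen of the hydroperoxy group, attached to O5, bears a hydrogen, and the methylene carbon C3 has a methyl group as its other carbon neighbour. C9-C3 breaks and C2-O5 breaks. C2-C3 forms and C9-O5 forms. At the saddle point the reacting atoms C2, C3, C9 and O5 form a ring of four atoms. The product is an open-chain isomer of the reactant: C2 now bears the ethyl group through the new bond to C3, beside its methyl and hydroxyl groups, and C9 now bears the hydroperoxy group through the new bond to O5, beside its hydrogen and methyl group.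

Both barriers count from the minimum at the reactant end of the path, at B3LYP-D3(BJ)/def2-SVP, with geometries and harmonic frequencies of that level, as an ideal gas at 298.15 K and 1 atm; in this class one molecule passes through the saddle point. Three terms lead from the electronic barrier to the free energy of activation: zero-point energy, thermal enthalpy, and minus the temperature times the entropy, each as a change. This step has an electronic barrier of 81.4 kcal/mol; in free energy it stands at 78.4 kcal/mol: a correction of -3.0 kcal/mol. Over 92 counted steps of the class: a median correction of -4.9 kcal/mol, -6.5 kcal/mol to -2.4 kcal/mol for four in five; this step's correction lies inside that range. On a further step of the class take 4.9 kcal/mol off the electronic barrier and keep a margin of 2.5 kcal/mol: that held in at least four of five counted steps. Here: 76.5 kcal/mol with the median correction, 78.4 kcal/mol by the calculation: 1.9 kcal/mol apart, inside the margin.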